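In `CC(=O)c1cc[n:5]cc1.FC(F)(F)[C:2](=[O:6])[O:7][OH:8]>>CC(=O)c1cc[n+:5]([O-:8])cc1.FC(F)(F)[C:2]([OH:6])=[O:7]` two bonds have to be made, N5-O8 and H8-O6, and two have to be broken, O8-H8 and O8-O7. As drawn, from left to right, this step is an oxidation of a pyridine at nitrogen to its N-oxide by a peracid.

The pyridine, `CC(=O)c1cc[n:5]cc1`, is a ring of six atoms with one nitrogen, N5, and an acetyl group on the ring carbon opposite N5. N5 has two ring carbons as its only neighbours and bears neither a hydrogen nor a formal charge. In the peracid, `[O:6]=[C:2]([O:7][OH:8])C(F)(F)F`, C2 carries a trifluoromethyl group, a doubly bonded O6 and a singly bonded O7. O7 and O8 form the peroxide link, and H8 is bonded to O8. The reacting atoms are N5 in one molecule and the five atoms C2, O6, O7, O8 and H8 in the other. O8 is the atom that N5 takes up: N5-O8 forms and O8-O7 breaks, which leaves O7 on C2. H8 ends on O6, as O8-H8 breaks and H8-O6 forms. At C2, O7-C2 rises to a double bond and C2-O6 drops to a single bond. New in `CC(=O)c1cc[n+:5]([O-:8])cc1` is the bond from the ring nitrogen to oxygen: N5 now bears a formal positive charge, and O8, bonded to N5 alone, a formal negative charge. The second product, `[O:7]=[C:2]([OH:6])C(F)(F)F`, is the carboxylic acid, with O6 now bearing the former H8 and O7 as its carbonyl oxygen.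

Both barriers start from the separated molecules; B3LYP-D3(BJ)/def2-SVP is the level of geometries, harmonic frequencies and energies alike; the gases are ideal, 1 atm each, 298.15 K; in this class two molecules meet at the saddle point. To reach a free energy of activation the electronic barrier is corrected for zero-point energy, for thermal enthalpy and, through minus the temperature times its change, for entropy. A barrier of 14.9 kcal/mol in free energy stands beside this step's electronic barrier of 5.1 kcal/mol: the correction is +9.8 kcal/mol. Taken alone the entropy term amounts to +9.7 kcal/mol; joining two freely moving molecules into one unit at the saddle point trades translation and rotation for vibration. In the 58 steps counted for this class the median correction is +10.2 kcal/mol, four in five from +9.7 kcal/mol to +12.4 kcal/mol; this step's correction lies inside that range. On a further step of the class add 10.2 kcal/mol to the electronic barrier and keep a margin of 2.2 kcal/mol: that held in at least four of five counted steps. Applied here the rule yields 15.3 kcal/mol, the calculation 14.9 kcal/mol; that leaves 0.4 kcal/mol, which is inside the margin.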